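`C=CC[N+:9](=[CH2:5])[O-:2].CC(=O)N[CH:6]=[CH2:4]>>C=CC[N:9]1[CH2:5][C@H:6](NC(C)=O)[CH2:4][O:2]1`

`C=CC[N+:9](=[CH2:5])[O-:2].C1CC1[CH:6]=[CH2:4]>>C=CC[N:9]1[CH2:5][C@H:6](C2CC2)[CH2:4][O:2]1`

One class holds both reactions shown: taken from left to right as drawn, either one is a 1,3-dipolar cycloaddition of a nitrone to an alkene.

The single change between the two structures is the group on C6: an acetamido group in the acetamido member, a cyclopropyl group in the cyclopropyl member. On the left-hand side of each reaction stand two separate molecules. One is the same nitrone in both members, with an allyl group on N9, a double bond C5-N9, a positive formal charge on N9 and a negative one on O2. The other is an alkene with the double bond C6-C4, in which C4 is a methylene end and C6 is the carbon that bears the changed group. On the right-hand side stands one molecule, with a ring of five atoms running N9, C5, C6, C4, O2 and back to N9. It has two bonds that the left-hand side lacks: C5-C6 forms and O2-C4 forms. C5-N9 drops to a single bond, C6-C4 drops to a single bond, and the formal charges on N9 and O2 are gone. The changed group sits directly on C6 on both sides: on the left on an alkene carbon, on the right on a ring carbon between C5 and C4, and so on an atom whose bonds change.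

The four numbers rest on the structures optimised at B3LYP-D3(BJ)/def2-SVP, on which the harmonic frequencies are computed at the same level; what is compared throughout is the reaction energy at B3LYP-D3(BJ)/def2-SVP in the gas phase; lower means further towards the negative; at 1.0 kcal/mol or less apart, two reaction energies are too close to call; right-hand side less left-hand side, taken between the separate, relaxed molecules of the two sides: that is either member's reaction energy; in the zero-point-corrected energy each molecule's electronic energy is raised by the zero-point energy of its harmonic vibrations.

For the reaction energy in electronic energy the calculation returns -26.3 kcal/mol for the acetamido member and -29.3 kcal/mol for the cyclopropyl member, so that the cyclopropyl member lies 3.0 kcal/mol lower.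

The acetamido member's reaction energy in the zero-point-corrected energy amounts to -21.7 kcal/mol, the cyclopropyl member's to -24.8 kcal/mol; the cyclopropyl member's reaction energy is the lower of the two, by 3.1 kcal/mol.

The cyclopropyl member's reaction energy less the acetamido member's equals the energy of an exchange on paper, in which the cyclopropyl member's reaction runs forwards and the acetamido member's backwards.

The shifts from electronic energy to the zero-point-corrected energy are +4.6 kcal/mol (the acetamido member) and +4.5 kcal/mol (the cyclopropyl member); the difference was -3.0 kcal/mol and becomes -3.1 kcal/mol: a change of 0.1 kcal/mol.

In this class, where 286 pairs of 353 reactions are counted, the median shift of a reaction energy is 4.3 kcal/mol in size, the median change of a difference 0.2 kcal/mol; eight in ten differences change by 0.5 kcal/mol or less; of 195 pairs with a lower member in electronic energy, that member is still the lower in the zero-point-corrected energy in 190, the other one in none, and the call is too close in 5; this pair was itself counted.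

In the case of one more pair from this class, estimate the difference in the zero-point-corrected energy by the one in electronic energy; eight times out of ten the two lie within 0.5 kcal/mol; of the 195 ranked pairs the ranking survives in 190; single reaction energies are shifted at least twice as much, 4.3 kcal/mol against 0.2 kcal/mol in the median; the counts compare one setting with the other and give no verdict on the harmonic treatment.

This pair's own difference changes by 0.1 kcal/mol between the two settings, within the rule's 0.5 kcal/mol; and the cyclopropyl member keeps the lower reaction energy from electronic energy to the zero-point-corrected energy.

How often such an estimate holds was counted on some computed cases of the class; for further cases it may hold less often.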